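In `C[C:2](C)=[O+:1][O-:8].N#Cc1cccc(C[OH:9])c1>>C[C:2](C)([O:1][OH:8])[O:9]Cc1cccc(C#N)c1` the bonds to make are C2-O9 and O8-H9, and the bond to break is O9-H9. The step drawn here, read from left to right, is an addition of the O-H bond of a single water or alcohol molecule across a carbonyl oxide, computed in the gas phase.

The carbonyl oxide is `C[C:2](C)=[O+:1][O-:8]`, a chain of three heavy atoms running C2, O1, O8, with a formal positive charge on the middle atom O1 and a formal negative charge on the terminal atom O8. Two methyl groups sit on C2, and it bears no hydrogen. The alcohol is `N#Cc1cccc(C[OH:9])c1`, a benzyl alcohol. Its hydroxyl group is O9 with H9, attached to a benzylic methylene group, and that methylene group and a cyano group stand meta to each other on a benzene ring. The product is `C[C:2](C)([O:1][OH:8])[O:9]Cc1cccc(C#N)c1`, a single neutral molecule in which one carbon, C2, bears both a hydroperoxide group and a benzyl ether oxygen. C2-O9 is the new bond at the carbon end of the oxide. C2 has three neighbours on the left side of the arrow and four on the right, and the fourth is O9, which is now an ether oxygen. C2-O1 drops to a single bond, and O1 carries no formal charge on the product side. H9 is lost from O9 and is found on the terminal oxygen, where the new bond O8-H9 completes the hydroperoxide group and leaves O8 without a formal charge.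

In this class two molecules become one; energies, geometries and harmonic frequencies alike come from B3LYP-D3(BJ)/def2-SVP, gas phase; a reaction energy here is the product side's energy less the reactant side's, taken between the separate, relaxed molecules of the two sides; 298.15 K, every species an ideal gas at 1 atm. This step's reaction energy: -43.8 kcal/mol in electronic energy, -28.4 kcal/mol in free energy; the correction is +15.4 kcal/mol. The entropy term alone comes to +12.9 kcal/mol: the product is one molecule where two moved and turned freely, and that motion is now vibration; zero-point energy and thermal enthalpy make up the other +2.5 kcal/mol of the correction. Over all 22,021 computed steps in which two molecules become one, whatever their class, none larger than 28 non-hydrogen atoms, the correction has a median of +18.1 kcal/mol, and four in five lie between +16.1 kcal/mol and +19.7 kcal/mol; for a similar step of a class not counted here: add 18.1 kcal/mol to its electronic reaction energy; margin 2.0 kcal/mol. That count is mostly of cycloadditions, though, and a whole class of any kind can lie outside its margin, often at about 15 kcal/mol. Narrowed to this class (95 counted steps) the median correction is +15.4 kcal/mol and four in five fall between +13.6 kcal/mol and +16.6 kcal/mol; the step told here stands inside that range. With the class known, add 15.4 kcal/mol to a further step's electronic reaction energy to get the one in free energy, with a margin of 1.8 kcal/mol (how far that range reaches from its median); the margins told here describe the correction's spread, not the reaction energy's accuracy. Here the rule by the count of molecules yields -25.7 kcal/mol and the calculation -28.4 kcal/mol: a gap of 2.7 kcal/mol, outside that rule's margin of 2.0 kcal/mol. With the class's median, -43.8 kcal/mol plus 15.4 kcal/mol, the estimate for this step, -28.4 kcal/mol, meets the computed value to the tenth; of the two the class's rule lands nearer.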